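`C/[N+:2]([CH2-:9])=[CH:5]/[C:4](C)=O.C/[CH:7]=[CH:1]/C(F)(F)F>>C[N:2]1[CH2:9][C@@H:1](C(F)(F)F)[C@H:7](C)[C@@H:5]1[C:4](C)=O`

`CC/[CH:5]=[N+:2](/C)[CH2-:9].C/[CH:7]=[CH:1]/C(F)(F)F>>CC[C@H:5]1[N:2](C)[CH2:9][C@H:1](C(F)(F)F)[C@H:7]1C`

The pair shown is made of two reactions of a single class: each time, from left to right as drawn, a 1,3-dipolar cycloaddition of an azomethine ylide to an alkene.

One group separates the two reactions: C5 carries an acetyl group, bound through its carbonyl carbon C4, in the acetyl member and an ethyl group in the ethyl member. On the left-hand side of each stand two molecules. One is the ylide, in which N2 bears a methyl group and a positive formal charge, is doubly bonded to C5 and is singly bonded to the methylene carbon C9, which bears a negative formal charge. The other is the alkene, with its double bond between C7, bearing a methyl group, and C1, bearing a trifluoromethyl group. On the right-hand side of each stands one molecule, an uncharged ring of five atoms: N2, C9, C1, C7 and C5. Two bonds are new there, C5-C7 and C9-C1. C5-N2 drops to a single bond, and so does C7-C1; no pair of bonded atoms is parted. The changed group stands directly on C5, an atom whose bonds change, on both sides of both members: on the left on the doubly bonded carbon of the ylide, on the right on the ring carbon between N2 and C7.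

At neither level is a structure relaxed again: reactants and products stand as optimised at B3LYP-D3(BJ)/def2-SVP; the four reaction energies are electronic energies, computed for the gas phase; either member's reaction energy is a difference between the separate, relaxed molecules of the two sides: right-hand side less left-hand side; reaction energies are ranked with their signs, the more negative being the lower, and not ranked at 1.0 kcal/mol or less apart. The reaction energies at M06-2X/def2-TZVP are -53.3 kcal/mol (the acetyl member) and -69.7 kcal/mol (the ethyl member): a difference of 16.4 kcal/mol, and the ethyl member lies lower. For the reaction energy at ωB97M-V/def2-TZVP the calculation returns -57.2 kcal/mol for the acetyl member and -73.7 kcal/mol for the ethyl member; the difference comes to 16.5 kcal/mol, and the lower value belongs to the ethyl member. On paper, the ethyl member's reaction forwards and the acetyl member's backwards add up to an exchange, whose energy is the ethyl member's reaction energy less the acetyl member's. From M06-2X/def2-TZVP to ωB97M-V/def2-TZVP, -3.9 kcal/mol is the shift of the acetyl member's reaction energy and -4.0 kcal/mol that of the ethyl member's; the difference between the two changes by 0.1 kcal/mol, from -16.4 kcal/mol to -16.5 kcal/mol. The count for this class covers 603 pairs built from 487 reactions: the median shift of a reaction energy is 4.4 kcal/mol in size, the median change of a difference 0.3 kcal/mol; eight in ten differences change by 0.7 kcal/mol or less; for the 473 pairs that can be ranked at M06-2X/def2-TZVP, the ranking at ωB97M-V/def2-TZVP is the same in 445, reversed in none and too close to call in 28; this pair was itself counted for the class. If a further pair from the class is to be judged, no correction is applied: the difference at M06-2X/def2-TZVP is taken over at ωB97M-V/def2-TZVP, and eight times out of ten that misses by 0.7 kcal/mol or less; the ranking is kept in 445 of 473 ranked pairs; single reaction energies are shifted at least twice as much, 4.4 kcal/mol against 0.3 kcal/mol in the median; agreement between the two settings is counted; the accuracy of either level is a separate matter. This pair's own difference changes by 0.1 kcal/mol between the two settings, within the rule's 0.7 kcal/mol; the ranking is the same both times: the ethyl member lies lower at M06-2X/def2-TZVP and at ωB97M-V/def2-TZVP.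

How often such an estimate holds was counted on some computed cases of the class; for further cases it may hold less often.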